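Two molecules start both paths, `C[C:3]#[CH:9]` and `Clc1cccc([S:4][OH:2])c1`, and the paths part over one matter: which alkyne carbon takes sulfur and which takes hydrogen. Read the structures with care. In the alkyne, C3 carries the methyl group, C9 carries its own hydrogen, and a triple bond joins the two. In the other molecule, S4 is bonded to the chlorophenyl ring and to O2, and O2 holds H2.

Both paths break O2-H2, and O2 stays on S4 as a sulfur-oxygen double bond in each product. C3-C9, drawn triple at the start, is drawn double at each end. The sulfur at less substituted carbon path is drawn `C[C:3]#[CH:9].Clc1cccc([S:4][OH:2])c1>>C/[CH:3]=[CH:9]/[S@:4](c1cccc(Cl)c1)=[O:2]`. There C9-S4 forms, H2 moves to C3, C3-H2 forms, and the product is `C/C=C/[S@@](=O)c1cccc(Cl)c1`. The sulfur at more substituted carbon path is drawn `C[C:3]#[CH:9].Clc1cccc([S:4][OH:2])c1>>C[C:3](=[CH2:9])[S@:4](c1cccc(Cl)c1)=[O:2]`. Here the roles swap: C3-S4 forms, C9-H2 forms, and the product is `C=C(C)[S@@](=O)c1cccc(Cl)c1`.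

So each path forms two bonds and breaks one, from one shared start, and drawings carry no energies. What, then, has to be known? How far has each changing bond come at each transition state? How high does each transition state stand above the shared start? Which of the two products lies deeper, and by how much? Do the transition states differ in the bond that breaks, or only in the bonds that form?

A length needs a bond order beside it, and a bond order needs a definition. The bond orders are of Wiberg's kind, in the IAO basis, at B3LYP-D3(BJ)/def2-SVP.

Start with the path that puts S4 on C9. What does its critical structure look like? The optimised structure has lengths of 1.41 Å for C3-H2 and 2.37 Å for C9-S4 and 1.20 Å for O2-H2 at the transition state of the sulfur at less substituted carbon path. How much of each new bond stands there? C3-H2 has covered 40% of the way to its product bond order, and C9-S4 has covered 43% of the way to its product bond order.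

Now the same two questions for the path that puts S4 on C3. Its geometry shows lengths of 1.38 Å for C9-H2 and 2.46 Å for C3-S4 and 1.21 Å for O2-H2 at the transition state of the sulfur at more substituted carbon path. C9-H2 has covered 43% of the way to its product bond order, and C3-S4 has covered 38% of the way to its product bond order.

Geometry leaves the energy open, and an energy needs a stated basis. The setting, unless another is named: electronic energy, ωB97M-V/def2-TZVP//B3LYP-D3(BJ)/def2-SVP, the gas phase, with a barrier measured from the separated molecules. How high do the two transition states stand from their shared zero, and what gap lies between them? Going from the sulfur at more substituted carbon path to the sulfur at less substituted carbon path raises the barrier in electronic energy above the separated molecules at ωB97M-V/def2-TZVP//B3LYP-D3(BJ)/def2-SVP in the gas phase by 3.8 kcal/mol, from 13.3 kcal/mol to 17.1 kcal/mol. On these barriers, the sulfur at more substituted carbon path is favoured over the sulfur at less substituted carbon path, of the paths computed.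

What of the products: does each path end at the same depth? The reaction energy in electronic energy between the separate, relaxed molecules of the two sides at ωB97M-V/def2-TZVP//B3LYP-D3(BJ)/def2-SVP in the gas phase on the sulfur at more substituted carbon path, -28.9 kcal/mol, is lower than that on the sulfur at less substituted carbon path, -27.6 kcal/mol.

Next come the transition states themselves, one question at a time. Where on each path does the transition state stand? The transition state is central in both paths. What of the bond that breaks on both paths? The two paths are about the same in the O2-H2 distance and the share of its change in bond order that O2-H2 has made, all at the transition state. Within each path, how do the changing bonds stand against one another? At the transition state of the sulfur at more substituted carbon path, C9-H2 and C3-S4 are about equally far along, and at the transition state of the sulfur at more substituted carbon path, O2-H2 and C9-H2 are about equally far along. On the other path, O2-H2 and C3-H2 are about equally far along at the transition state of the sulfur at less substituted carbon path.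

A final question: how far does the gap hang on the method behind the energies? Beside the barriers above stands a second pair, from the level of the geometries. The barrier in electronic energy above the separated molecules at B3LYP-D3(BJ)/def2-SVP in the gas phase on the sulfur at more substituted carbon path, 7.2 kcal/mol, is lower than that on the sulfur at less substituted carbon path, 11.6 kcal/mol.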